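`C[Si](C)(C)C[C:5]#[N+:6][CH-:7][C:3](C)=[CH2:8]`

Let me read the drawing. C5 carries a trimethylsilylmethyl group and is triple-bonded to N6, which has the formal plus charge. N6 is joined to C7, a carbon with one hydrogen and the formal minus charge. C7 is joined to C3, which carries a methyl group and a double bond to the methylene end, C8.

Here is the step: `C[Si](C)(C)C[C:5]#[N+:6][CH-:7][C:3](C)=[CH2:8]>>C[Si](C)(C)C[C:5]1=[N:6][CH:7]=[C:3](C)[CH2:8]1`.

The step drawn here, read from left to right, is a 1,5-electrocyclisation of a C-vinyl nitrile ylide.

Now I trace the bonds. One bond forms, C5-C8. C7-C3 rises to a double bond. C3-C8 drops to a single bond, and C5-N6 drops from a triple to a double bond. The product as drawn holds a five-membered ring with one nitrogen in it, and it carries no formal charges.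

Two things are open. How high is the saddle point on the way to C5-C8? And how far does that number differ from level to level?

I fix the structures now. The saddle point and the minima on both sides were optimised at B3LYP-D3(BJ)/def2-SVP, and each other level is a single point on those structures. The level here is B3LYP-D3(BJ)/def2-SVP in the gas phase and the kind of energy electronic energy, save where another is named; a barrier is measured from the reactant at its lowest located minimum.

I take the shifts before any barrier. I start with a change of basis set and the removal of the dispersion term: in electronic energy in the gas phase, the change from B3LYP-D3(BJ)/def2-SVP to B3LYP/6-31G(d)//B3LYP-D3(BJ)/def2-SVP lowers the barrier, counted from the reactant at its lowest located minimum, by 1.5 kcal/mol. Next I keep the dispersion term and change the basis set: in electronic energy in the gas phase, the change from B3LYP-D3(BJ)/def2-SVP to B3LYP-D3(BJ)/def2-TZVP//B3LYP-D3(BJ)/def2-SVP moves the barrier, counted from the reactant at its lowest located minimum, by 0.7 kcal/mol, which counts as about the same. Third comes a level with its own functional and basis set: in electronic energy in the gas phase, the change from B3LYP-D3(BJ)/def2-SVP to M06-2X/def2-TZVP//B3LYP-D3(BJ)/def2-SVP moves the barrier, counted from the reactant at its lowest located minimum, by 0.1 kcal/mol, which counts as about the same.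

What does the dispersion term do on its own? At B3LYP-D3(BJ)/def2-SVP, in electronic energy, the D3(BJ) dispersion term moves the barrier, counted from the reactant at its lowest located minimum, by 0.5 kcal/mol, which counts as about the same.

Now the barriers themselves, level by level. One set of structures, the saddle point and the minima on both sides as optimised at B3LYP-D3(BJ)/def2-SVP, gives a barrier in electronic energy above the reactant at its lowest located minimum in the gas phase of 12.7 kcal/mol at B3LYP-D3(BJ)/def2-SVP, 11.2 kcal/mol at B3LYP/6-31G(d), 12.2 kcal/mol at B3LYP/def2-SVP, 11.7 kcal/mol at B3LYP-D3(BJ)/6-31G(d), 12.0 kcal/mol at B3LYP-D3(BJ)/def2-TZVP and 12.6 kcal/mol at M06-2X/def2-TZVP.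

Now the other end of the path. What energy separates the open reactant from the ring? For `CC1=CN=C(C[Si](C)(C)C)C1`, the calculation gives a reaction energy of -40.4 kcal/mol at B3LYP-D3(BJ)/def2-SVP in the gas phase, in electronic energy, between the reactant and the product, each at its lowest located minimum. I write down the single points next, starting with a reaction energy of -42.3 kcal/mol at B3LYP/6-31G(d)//B3LYP-D3(BJ)/def2-SVP in the gas phase, in electronic energy, between the reactant and the product, each at its lowest located minimum. Beside it I put a reaction energy of -40.1 kcal/mol at B3LYP/def2-SVP//B3LYP-D3(BJ)/def2-SVP in the gas phase, in electronic energy, between the reactant and the product, each at its lowest located minimum. Then I note a reaction energy of -42.5 kcal/mol at B3LYP-D3(BJ)/6-31G(d)//B3LYP-D3(BJ)/def2-SVP in the gas phase, in electronic energy, between the reactant and the product, each at its lowest located minimum. After that stands a reaction energy of -38.9 kcal/mol at B3LYP-D3(BJ)/def2-TZVP//B3LYP-D3(BJ)/def2-SVP in the gas phase, in electronic energy, between the reactant and the product, each at its lowest located minimum. My list closes with a reaction energy of -45.0 kcal/mol at M06-2X/def2-TZVP//B3LYP-D3(BJ)/def2-SVP in the gas phase, in electronic energy, between the reactant and the product, each at its lowest located minimum.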